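`C/[CH:7]=[C:1](\C)[N:2](C)[C:8](=O)O`

A ring of four reacting atoms at the saddle point, C1, N2, C8 and C7, holds every bond change of the step `C/[CH:7]=[C:1](\C)[N:2](C)[C:8](=O)O>>C[CH:7]([C:8](=O)O)/[C:1](C)=[N:2]/C`. A carbon-carbon bond forms, a carbon-nitrogen bond breaks, a carbon-nitrogen single bond becomes a double bond and a carbon-carbon double bond becomes a single bond: this pattern the step shares with the other members of its class, steps that start from one molecule, all from two public data sets, all recomputed at one level. For the class it counts which bonds change and which of them share an atom, nothing else in the molecule; no member has more than 10 non-hydrogen atoms.

The reactant is a carbamic acid. Its nitrogen, N2, bears a methyl group, the carboxyl carbon C8 and the alkenyl carbon C1. C8 carries a carbonyl oxygen and a hydroxyl group. C1 bears a methyl group and is double-bonded to C7, which carries one hydrogen and a methyl group of its own. As drawn, these two methyl groups stand on the same side of the C1-C7 double bond, and N2 stands opposite the methyl group of C7. In the step, the N2-C8 bond breaks and the C8-C7 bond forms. The C1-C7 bond drops to a single bond, and the N2-C1 bond rises to a double bond. The product is an imine that carries a carboxylic acid group on C7. C7 now bears a hydrogen, a methyl group, the carboxyl group and C1, four different substituents, and the drawing assigns it no configuration. N2 is bound to C1 and its methyl group alone, and that methyl group stands opposite C7 across the new double bond.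

Both barriers count from the minimum at the reactant end of the path, at B3LYP-D3(BJ)/def2-SVP in the gas phase, with geometries and harmonic frequencies of that level; in this class one molecule passes through the saddle point. Zero-point energy is what a molecule's vibrations keep at absolute zero; a barrier takes in its change from starting point to saddle point. -2.5 kcal/mol: that is the correction of this step, whose barrier is 53.0 kcal/mol in electronic energy and 50.5 kcal/mol with zero-point energy. Four in five of 194 counted steps of the class show a correction from -3.1 kcal/mol to -1.6 kcal/mol, median -2.3 kcal/mol; this step's correction lies inside that range. The rule to carry over: electronic barrier less 2.3 kcal/mol gives the barrier with zero-point energy, within 0.8 kcal/mol for at least four in five counted steps. The rule's answer for this step is 50.7 kcal/mol, the calculated barrier 50.5 kcal/mol; they part by 0.2 kcal/mol: inside the margin.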